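`[H]/N=C1/[C:6](=[NH2+])[C@@H:1](N)[N:5]1[CH2-:3]`

One bond has to break in this step: C1-N5. No bond is made. In the reactant `[H]/N=C1/[C:6](=[NH2+])[C@@H:1](N)[N:5]1[CH2-:3]` C1 and N5 are neighbours in a four-membered ring, whose other two members are C6 and the carbon that bears the exocyclic imine group. C1 carries an amino group and a hydrogen atom. C6 is drawn with a double bond to a positively charged nitrogen outside the ring. N5 carries the methylene carbon C3, drawn with a negative charge. In the product `[H]/N=C(/[C:6](N)=[CH:1]/N)[N:5]=[CH2:3]` the ring is open. C3-N5 rises to a double bond, and C6-C1 rises to a double bond. The nitrogen on C6 is then drawn as a neutral amino group, and neither formal charge remains. The whole reaction is `[H]/N=C1/[C:6](=[NH2+])[C@@H:1](N)[N:5]1[CH2-:3]>>[H]/N=C(/[C:6](N)=[CH:1]/N)[N:5]=[CH2:3]`.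

The drawings leave several things open. How high is the barrier to opening the ring? Where along the path does the transition state lie? How long is C1-N5 there, and what bond order does it keep? Where do the atoms stand, and what is the energy, at the product end of the path?

Two conventions come in ahead of the numbers. For the energies, unless something else is named, an energy here is an electronic energy at B3LYP-D3(BJ)/def2-SVP in the gas phase, and a barrier is counted from the minimum at the reactant end of the path. For the bonding, charges are IAO charges and bond orders are Wiberg bond orders in the IAO basis.

The path is followed from the ring toward the open chain, and the quantity to watch is the distance between C1 and N5. As for the shape of the profile, the path has a single stage. The top of the profile is the place to look at the ring bond, and the calculation finds that at 31% of the stretch of the path in which the bonds change the electronic energy at B3LYP-D3(BJ)/def2-SVP in the gas phase is 4.5 kcal/mol above the minimum at the reactant end of the path, with C1-N5 at 1.76 Å (bond order 0.59). This point is the saddle point itself: the transition state lies at 31% of the stretch of the path in which the bonds change. Judged by how far the bond changes have come, the transition state is early. For the height of the climb the path yields a barrier in electronic energy above the minimum at the reactant end of the path at B3LYP-D3(BJ)/def2-SVP in the gas phase that comes to 4.5 kcal/mol. A single-point energy on the same geometries gives a barrier in electronic energy above the minimum at the reactant end of the path at ωB97M-V/def2-TZVP//B3LYP-D3(BJ)/def2-SVP in the gas phase that comes to 4.4 kcal/mol.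

Beyond the saddle point the question is how far along the breaking bond reaches the midpoint of its change. In the computed bond orders, C1-N5 is half changed at 41% of the stretch of the path in which the bonds change.

What remains is the product end, where C1 and N5 belong to an open chain and C3 is a methylene end on an imine nitrogen. The things to look at there are the separation of the two former ring neighbours, what is left of the bond order between them, and the energy relative to the ring. In the calculation, at 98% of the stretch of the path in which the bonds change the electronic energy at B3LYP-D3(BJ)/def2-SVP in the gas phase is 19.7 kcal/mol below the minimum at the reactant end of the path, with C1-N5 at 2.37 Å (bond order 0.05).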